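`C[SiH:6](C)[CH2:8]/[CH:5]=[CH:1]/c1cccc(F)c1>>C[SiH:6](C)[C@H:1](c1cccc(F)c1)[CH:5]=[CH2:8]`

`CC(C)(C)/[CH:1]=[CH:5]/[CH2:8][SiH:6](C)C>>CC(C)(C)[C@H:1]([SiH:6](C)C)[CH:5]=[CH2:8]`

Read from left to right, both reactions drawn here are of one class: each is a 1,3-silyl shift of an allylsilane.

Both reactions share one reacting frame. Si6 carries two methyl groups and one hydrogen and is bonded to the methylene carbon C8; C8 is joined to C5, and C5 is joined to C1 by a double bond. Each reactant is an allylsilane with its silicon at one end of this three-carbon chain. In both reactions the Si6-C1 bond forms and the Si6-C8 bond breaks. C8-C5 rises to a double bond, and C5-C1 drops to a single bond. The one group that is changed sits directly on C1, an atom that gains a bond to silicon. In the 3-fluorophenyl member C1 carries a benzene ring, with the fluorine further off at the ring's meta position. In the tert-butyl member C1 carries a quaternary carbon bearing three methyl groups. C5 and C8 bear hydrogen alone in both members, apart from their bonds within the chain and the bond from C8 to silicon in the reactants. Each product has a terminal double bond between C5 and C8. Its C1 is a stereocentre, bonded to silicon, hydrogen, C5 and the changed group.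

The zero of both barriers is the reactant at its lowest located minimum; one set of geometries, from B3LYP-D3(BJ)/def2-SVP, serves both levels; no lower barrier is named where the two lie within 1.0 kcal/mol; electronic energy and the gas phase hold for every barrier here. At B3LYP-D3(BJ)/def2-SVP the calculation gives 47.9 kcal/mol for the 3-fluorophenyl member and 52.1 kcal/mol for the tert-butyl member: the 3-fluorophenyl member has the lower one, by 4.2 kcal/mol. At B3LYP-D3(BJ)/def2-TZVP one finds a barrier of 46.8 kcal/mol for the 3-fluorophenyl member and of 50.9 kcal/mol for the tert-butyl member; between the two lies a gap of 4.1 kcal/mol, the 3-fluorophenyl member being the lower. With the change of level the 3-fluorophenyl member's barrier moves by -1.1 kcal/mol and the tert-butyl member's by -1.2 kcal/mol; the gap, the tert-butyl member's barrier less the 3-fluorophenyl member's, goes from +4.2 kcal/mol to +4.1 kcal/mol: a move of 0.1 kcal/mol. With 245 pairs of 186 reactions of this class counted, the same change of level moves a barrier by 1.3 kcal/mol in the median and a pair's gap by 0.1 kcal/mol, sizes without sign; eight of ten gaps move by 0.4 kcal/mol or less; 158 of the pairs have a gap that is called at B3LYP-D3(BJ)/def2-SVP: at B3LYP-D3(BJ)/def2-TZVP the order is kept in 149 of these, turned round in none and too close to call in 9; this pair is among those counted. For a further pair of this class, the gap at B3LYP-D3(BJ)/def2-SVP stands for the gap at B3LYP-D3(BJ)/def2-TZVP, give or take 0.4 kcal/mol in eight cases of ten; a single barrier is another matter: its median move, 1.3 kcal/mol, is at least twice the gap's, 0.1 kcal/mol; these numbers leave aside how near either level comes to the truth. Here the gap moves by 0.1 kcal/mol and so lies within the 0.4 kcal/mol that eight of ten keep; the 3-fluorophenyl member has the lower barrier at B3LYP-D3(BJ)/def2-SVP and at B3LYP-D3(BJ)/def2-TZVP alike: the order holds.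

How often such an estimate holds was counted on some computed cases of the class; for further cases it may hold less often.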